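How high is the barrier of the step `C/[N+:5]([CH2-:4])=[CH:7]/C#N.CO[C:2](C)=[CH2:1]>>CO[C@@:2]1(C)[C@@H:7](C#N)[N:5](C)[CH2:4][CH2:1]1`, and what margin belongs around an estimate for a further step of its class?

As drawn, from left to right, this step is a 1,3-dipolar cycloaddition of an azomethine ylide to an alkene.

In the ylide `C/[N+:5]([CH2-:4])=[CH:7]/C#N` the nitrogen N5 carries the positive formal charge and a methyl group. One neighbour of N5 is C4, a methylene end with the negative formal charge. The other neighbour is C7, joined to N5 by a double bond and bearing one hydrogen and a cyano group. In the alkene `CO[C:2](C)=[CH2:1]` the double bond runs between C1 and C2. C1 is a methylene end, and C2 bears a methoxy group and a methyl group. C7-C2 forms, between the carbon with the cyano group and the carbon with the methoxy group. C4-C1 forms, joining the two methylene ends. C2-C1 drops to a single bond. The product `CO[C@@:2]1(C)[C@@H:7](C#N)[N:5](C)[CH2:4][CH2:1]1` holds a new five-membered ring of C2, C7, N5, C4 and C1. In it N5 is neutral with three single bonds, C2 is a stereocentre carrying the methoxy and methyl groups, and C7 is a stereocentre carrying the hydrogen and the cyano group.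

The two barriers are taken from the separated molecules; one level serves throughout, B3LYP-D3(BJ)/def2-SVP, for geometries and harmonic frequencies too; free energies are for ideal gases at 1 atm each, 298.15 K; in this class two molecules meet at the saddle point. This step's numbers are for its endo transition state. Endo and exo go by the alkene's methyl group here, and not by its ether group. To reach a free energy of activation the electronic barrier is corrected for zero-point energy, for thermal enthalpy and, through minus the temperature times its change, for entropy. This step's barrier goes from 5.1 kcal/mol in electronic energy to 20.0 kcal/mol in free energy: by +14.9 kcal/mol. The entropy term alone comes to +14.0 kcal/mol: at the saddle point two molecules move as one unit, and free motion has turned into vibration. Counted over 62 of the class's steps, the correction has a median of +14.4 kcal/mol; the middle four fifths reach from +13.5 kcal/mol to +15.2 kcal/mol; the step told here lies inside that range. A margin of 0.9 kcal/mol around the electronic barrier plus 14.4 kcal/mol took in at least four in five of these steps: keep it for a further step. Here: 19.5 kcal/mol by the sum, 20.0 kcal/mol by the calculation: 0.5 kcal/mol apart, inside the margin.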